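Which end of the double bond in `C=C(Cl)C(=O)OC` takes the oxygen of `C#[N+][O-]`?

Start with the numbered atoms, and keep them in front of you from here on. In `[CH:5]#[N+:2][O-:1]` you have a chain of three atoms: C5 carries one hydrogen and is triply bonded to N2, and N2 is bonded to O1. In `COC(=O)[C:4](Cl)=[CH2:8]` the double bond joins C4 and C8. C4 carries the chlorine and the ester group, and C8 is a plain methylene end.

What can these two molecules do with each other? The ends of the chain, C5 and O1, have to bond to the ends of the double bond, C4 and C8. You can pair them in two ways, and each pairing is a path with its own name. On the substituted carbon at oxygen path, O1-C4 forms and C5-C8 forms: `[CH:5]#[N+:2][O-:1].COC(=O)[C:4](Cl)=[CH2:8]>>COC(=O)[C@:4]1(Cl)[O:1][N:2]=[CH:5][CH2:8]1`. In the product `COC(=O)[C@@:4]1(Cl)[CH2:8][CH:5]=[N:2][O:1]1`, C4 holds the chlorine, the ester group and the ring oxygen, and C8 is the ring methylene between C4 and C5. On the substituted carbon at carbon path, O1-C8 forms and C5-C4 forms: `[CH:5]#[N+:2][O-:1].COC(=O)[C:4](Cl)=[CH2:8]>>COC(=O)[C@@:4]1(Cl)[CH:5]=[N:2][O:1][CH2:8]1`. In the product `COC(=O)[C@@:4]1(Cl)[CH:5]=[N:2][O:1][CH2:8]1`, C4 keeps its chlorine and ester group and is bonded to C5, and the methylene C8 is bonded to O1.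

Both paths start from the same pair of molecules, and both end in a ring of five atoms: C4, C5, C8, N2 and O1. For the bonds and atoms ahead, one convention: bond orders are Wiberg bond orders in the IAO basis and charges are IAO charges, at B3LYP-D3(BJ)/def2-SVP. On both paths, as drawn, C4-C8 drops to a single bond and C5-N2 drops to a double bond.

That leaves you with open questions. How high is each barrier? How far have the new bonds come at each transition state? And what separates the two saddle points?

Take the substituted carbon at oxygen path. At its transition state the reacting atoms form a ring of five atoms, with the ester carbonyl turned s-cis to the C4-C8 double bond, and the optimised structure has lengths of 2.12 Å for C5-C8 and 2.53 Å for O1-C4 at the transition state of the substituted carbon at oxygen path. Now the rival path. Its reacting atoms also form a ring of five atoms, with the ester carbonyl again s-cis to the C4-C8 double bond, and here the optimised structure has lengths of 2.20 Å for C5-C4 and 2.19 Å for O1-C8 at the transition state of the substituted carbon at carbon path.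

What about the energies? Here is the convention: energies are given in electronic energy at ωB97M-V/def2-TZVP//B3LYP-D3(BJ)/def2-SVP in the gas phase, unless something else is named, and a barrier is counted from the separated molecules. With both saddle points in hand, from the substituted carbon at oxygen path to the substituted carbon at carbon path the barrier in electronic energy above the separated molecules at ωB97M-V/def2-TZVP//B3LYP-D3(BJ)/def2-SVP in the gas phase goes up by 2.8 kcal/mol, from 12.4 kcal/mol to 15.2 kcal/mol. That gives you the verdict on the fork: the substituted carbon at oxygen path is favoured over the substituted carbon at carbon path, of the paths computed.

Now go back to the saddle points. How far has each come overall? The transition state is early in both paths. Do the two new bonds keep pace within each one? On the path with oxygen at the substituted carbon, C5-C8 is further along than O1-C4 at the transition state of the substituted carbon at oxygen path. Then for the other path, O1-C8 and C5-C4 are about equally far along at the transition state of the substituted carbon at carbon path.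

Where does the charge lie? Take the oxygen: the charge on O1 at the transition state of the substituted carbon at oxygen path, -0.29 e, and that at the transition state of the substituted carbon at carbon path, -0.28 e, are about the same. Turn to the methylene end, and the calculation places a charge of -0.27 e on C8 at the transition state of the substituted carbon at oxygen path and a charge of -0.22 e on C8 at the transition state of the substituted carbon at carbon path. At the carbon with the chlorine and the ester group, you meet a charge of -0.05 e on C4 at the transition state of the substituted carbon at oxygen path and a charge of -0.08 e on C4 at the transition state of the substituted carbon at carbon path.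

And the two products? The reaction energy in electronic energy between the separate, relaxed molecules of the two sides at ωB97M-V/def2-TZVP//B3LYP-D3(BJ)/def2-SVP in the gas phase on the substituted carbon at oxygen path, -49.2 kcal/mol, is lower than that on the substituted carbon at carbon path, -45.3 kcal/mol.

How much does the gap hang on the choice of method? For that you have another pair of barriers, where the barrier in electronic energy above the separated molecules at B3LYP-D3(BJ)/def2-SVP in the gas phase on the substituted carbon at oxygen path, 7.0 kcal/mol, is lower than that on the substituted carbon at carbon path, 11.2 kcal/mol.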